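Start with the drawing: `N#Cc1ccc([C:5]2=[CH:2][CH:6]=[CH:9][C@@H:8]2[SiH3:4])cc1>>N#Cc1ccc([C@@:5]2([SiH3:4])[CH:2]=[CH:6][CH:9]=[CH:8]2)cc1`. What stands where? The ring has five carbons. C8 is its one saturated carbon, and it carries the silyl group and one hydrogen. Its ring neighbour C5 carries the cyanophenyl group and is double-bonded to C2. The other ring double bond is C6-C9, and C9 is the second ring neighbour of C8. On the right-hand side of the drawing, silicon stands on C5 beside the aryl group, and C5 is now the saturated ring carbon. C8 keeps its hydrogen. What must change can be read from the two sides. Si4-C5 forms and Si4-C8 breaks. C8-C9 and C2-C6 rise to double bonds, while C5-C2 and C6-C9 drop to single bonds.

As drawn, from left to right, this step is a [1,5]-sigmatropic shift of a silyl group around a cyclopentadiene ring.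

What could one say from these structures alone? The forecaster reasoned that nothing else in the molecule would move and that no charge would have to be generated. It reasoned that the large, polarisable silicon atom could bridge two adjacent ring carbons in a three-centre arrangement. From that bridge one would expect a single concerted stage. The two bond changes should run in concert, with neither clearly preceding the other. The forecaster thought that the aryl group would lose its conjugation with the diene once C5 became saturated. It concluded that this direction of the shift should be mildly uphill. That cost might push the saddle toward the right-hand side, but the forecaster judged that silicon would stand roughly equidistant from C8 and C5, and so it expected a central transition state. The forecaster reasoned that the barrier would be the intrinsic cost of a silyl walk plus the added cost of this direction.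

Each of these claims needs a number, and each number needs a convention. The convention for energies comes first: barriers are counted from the minimum at the reactant end of the path; unless something else is named they are given in electronic energy, in the gas phase, at B3LYP-D3(BJ)/def2-SVP. The yardstick for the bonds comes next: bond orders are Wiberg bond orders in the IAO basis.

Where do the atoms stand at the foot of the stretch in which the bonds change? The two distances to look at run from silicon to C5 and to C8, each with its bond order beside it. At 1% of the stretch of the path in which the bonds change the electronic energy at B3LYP-D3(BJ)/def2-SVP in the gas phase is 3.5 kcal/mol above the minimum at the reactant end of the path, with Si4-C5 at 2.59 Å (bond order 0.06), Si4-C8 at 1.95 Å (0.77).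

The question on which the rest hangs is how high the saddle stands. The calculation finds a barrier in electronic energy above the minimum at the reactant end of the path at B3LYP-D3(BJ)/def2-SVP in the gas phase that comes to 17.4 kcal/mol. A second level belongs right beside it, and it gives a barrier in electronic energy above the minimum at the reactant end of the path at ωB97M-V/def2-TZVP//B3LYP-D3(BJ)/def2-SVP in the gas phase that comes to 14.7 kcal/mol. As for the height, the blind forecast of 15.0 kcal/mol for the barrier in electronic energy above the minimum at the reactant end of the path at B3LYP-D3(BJ)/def2-SVP in the gas phase lies 2.4 kcal/mol under the calculated value.

Where on the stretch does that saddle stand? The transition state lies at 56% of the stretch of the path in which the bonds change. On its place: the blind forecast that the transition state would be central holds: judged by how far the bond changes have come, the transition state is central.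

How many stages does the path have? The forecast that the path would run in one stage holds: the path runs in one stage.

And what of the sequence of the two silicon bonds? The forecast that the two bonds would change together along the path is left without a verdict here.

What remains to ask is where silicon stands on the far side of the saddle, with the same two distances in view. At 97% of the stretch of the path in which the bonds change the electronic energy at B3LYP-D3(BJ)/def2-SVP in the gas phase is 9.7 kcal/mol above the minimum at the reactant end of the path, with Si4-C5 at 1.97 Å (bond order 0.70), Si4-C8 at 2.55 Å (0.09). The step as a whole carries a reaction energy of 7.9 kcal/mol in electronic energy between the minima at the two ends of the path at B3LYP-D3(BJ)/def2-SVP in the gas phase.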